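Bonds to track in `COC(=O)C[c:8]1[n:1][n:9][n:3](-c2ccccc2)[n:7]1>>COC(=O)C[C:8]#[N+:7][N-:3]c1ccccc1.[N:1]#[N:9]`: C8-N1 and N3-N9 break, and no new bond forms between atoms that start apart. Walking the reactant's ring as drawn: C8 is joined to N1, N1 to N9, N9 to N3, N3 to N7, and N7 back to C8. That makes a five-membered ring of one carbon and four nitrogens, a tetrazole. Two substituents stand on it. C8 carries the methylene carbon that links the ring to the methyl ester group, and N3 carries the phenyl group, while N1, N9 and N7 carry no substituent.

Now make the two cuts, just by reading the drawing. N1 and N9 are neighbours, and the two cuts take exactly this pair out of the ring. The pair leaves as `[N:1]#[N:9]`, dinitrogen, and N9-N1 becomes a triple bond. One molecule goes in, two come out. What stays behind is the open chain `COC(=O)C[C:8]#[N+:7][N-:3]c1ccccc1`. Reading along it: the methylene carbon, then C8, then N7, then N3, then the phenyl group. N3 and N7 stay bonded to each other, and C8-N7 becomes a triple bond. N7 bears a formal plus charge and N3 a formal minus charge, which makes the chain a nitrile imine, with the ester side chain on its carbon end and the phenyl group on its nitrogen end. The ester group and the phenyl ring come through untouched as drawn. Note for later: the reactant as drawn has no formal charges, and the chain has two opposite ones.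

How high is the cost of this ring opening?

Energies are electronic, at B3LYP-D3(BJ)/def2-SVP; the barrier is counted from the minimum at the reactant end of the path; each number in a solvent rests on single points at the gas-phase geometries and is set against the gas phase; 0.5 kcal/mol or less counts as about the same. The calculation assigns this ring opening a barrier of 39.5 kcal/mol in the gas phase. Acetonitrile raises the barrier by 1.4 kcal/mol in the conductor-like model and raises it by 1.8 kcal/mol in SMD. Toluene raises the barrier by 0.8 kcal/mol in the conductor-like model and raises it by 1.2 kcal/mol in SMD. Of the two solvents in the conductor-like model, acetonitrile gives the higher barrier, by 0.6 kcal/mol. The charges are IAO charges. The labelled atoms are the ring atoms C8, N1, N9, N3 and N7 as drawn; at them C8-N1 and N3-N9 break, and C8-N7 and N9-N1 become triple bonds. The labelled atoms bear 0.55 e less charge, whatever its sign, at the transition state than at the reactant end of the path. In every 100 steps computed alike whose labelled atoms bear over 0.10 e less charge, signs aside, at the transition state, acetonitrile in the conductor-like model lowers the barrier in 31, raises it in 34 and leaves it about the same in 35: this step belongs to the 34 with the higher barrier; in SMD acetonitrile raises this step's barrier.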